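How high is the barrier of this one step? Here it is as drawn, with labels on the reacting atoms: `c1cccc(NC(=O)N(C[CH:5]=[CH2:4])c2c(cc(Br)c([c:7]2)-n2nc(C)n(c2=O)C(F)F)F)c1>>[CH2:4][C@H:5]1CN(C(=O)Nc2ccccc2)c2c(cc(c(-n3nc(C)n(c3=O)C(F)F)[c:7]21)Br)F`. The drawing shows a five-membered ring closure by an aryl radical on an allyl group.

What has to be known before any energy is asked for? The structures come first. C7 is the aryl carbon that bears the radical; its two ring neighbours carry the triazolone ring and the urea nitrogen. Bromine stands on the carbon beside the one bearing the triazolone, and fluorine on the carbon beside the one bearing the urea nitrogen. That same nitrogen carries the allyl group, whose inner alkene carbon is C5 and whose terminal methylene carbon is C4.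

Which bonds change? One bond forms, C5-C7, and none is drawn as breaking, while C4-C5 turns into a single bond. In the product C4 is a radical methylene group on C5, outside the new ring.

How far apart are C5 and C7 in the transition state, and what has happened to C4-C5 there? The saddle point shows a C5-C7 separation of 2.34 Å at the transition state, with C4-C5 measuring 1.34 Å in the transition structure. What are those lengths to be read against? The yardsticks are C4-C5 measuring 1.33 Å at the path's reactant end, C4-C5 measuring 1.48 Å at the end of the path and, for the new bond, C5-C7 measuring 1.52 Å at the product end of the path.

Only now can the energy be asked about. For the numbers below, the zero is the starting minimum, in gas-phase electronic energy. Both geometries and energies are those of the neural network potential OrbMol v2. For this closure the calculation finds a barrier that comes to 1.0 kcal/mol. And where does the step finish? It comes out with a -36.4 kcal/mol reaction energy from the first minimum to the last. The path was followed from one initial conformer. The potential mimics ωB97M-V/def2-TZVPD.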